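At the reactant end of the path, before any bond has started to change, there are two molecules, `O=C=CC(=O)c1ccccc1Cl` and `CC(=O)C(F)(F)F`. With labels on the reacting atoms, the change they undergo is `Clc1ccccc1[C:5]([CH:3]=[C:4]=[O:9])=[O:8].C[C:1](C(F)(F)F)=[O:10]>>C[C@@:1]1(C(F)(F)F)[O:8][C:5](c2ccccc2Cl)=[CH:3][C:4](=[O:9])[O:10]1`. The step drawn here, read from left to right, is a [4+2] cycloaddition of an alpha-oxoketene with a carbonyl compound to a 1,3-dioxin-4-one.

In the alpha-oxoketene, C5 is a carbonyl carbon, double-bonded to O8. It is also bonded to a phenyl ring, which carries a chlorine atom on the ring carbon next to its point of attachment. The remaining neighbour of C5 is C3, which bears one hydrogen and is double-bonded to C4. C4 is in turn double-bonded to O9, so C3, C4 and O9 make up the ketene unit. The carbonyl compound is a ketone: C1 is double-bonded to O10 and carries a methyl group and a trifluoromethyl group.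

The chain O8, C5, C3, C4 supplies four atoms to the new ring, and the ketone supplies two, C1 and O10. Two new bonds form between the molecules. O8-C1 forms at one end of the chain, joining the oxygen of the side carbonyl to the ketone carbon. C4-O10 forms at the other end, joining the central ketene carbon to the ketone oxygen. No bond breaks as drawn, and no atom leaves. Within the chain, O8-C5 drops to a single bond, C3-C4 drops to a single bond, and C5-C3 rises to a double bond. In the ketone, C1-O10 drops to a single bond. O9 stays on C4 and is drawn with a double bond on both sides of the arrow.

The product `C[C@:1]1(C(F)(F)F)[O:10][C:4](=[O:9])[CH:3]=[C:5](c2ccccc2Cl)[O:8]1` has a new six-membered ring with two ring oxygens. Walking round it, one passes C1, O8, C5, C3, C4 and O10, and then returns to C1. C1 now bears four different groups, the methyl group, the trifluoromethyl group, O8 and O10, and it is drawn with a defined configuration. C5 keeps the chlorinated phenyl ring, C3 keeps its one hydrogen, and C4 now bears O9 and O10. Counted from the complex of the two partners, the energies are electronic, at B3LYP-D3(BJ)/def2-SVP in the gas phase; how far a bond has come is measured by the share made of its change in Wiberg bond order from end to end of the path. This step's barrier is 5.4 kcal/mol and its reaction energy -23.9 kcal/mol. At the saddle point O8-C1 measures 2.04 Å (bond order 0.24) and C4-O10 measures 2.05 Å (bond order 0.23). 24%: so far, on the mean, the two forming bonds have come at the saddle point; over 91 steps of the class, computed alike, the median is 24%, and the middle eight tenths run from 21% to 31%: this step lies inside that span. Cut in two at their median reaction energy, -23.1 kcal/mol, these steps part so: the more downhill half has its saddle points at a median of 23%, the other half at 27%: in this class the bonds have come less far at the saddle points of the more downhill steps; this step is of the more downhill half. The 116 classes computed alike, cut in three by their median reaction energies: in the most downhill third (-107.7 kcal/mol to -31.9 kcal/mol) the classes' saddle points lie at a median of 27%, in the middle third at 40%, in the third at the uphill end (-6.0 kcal/mol to +37.8 kcal/mol) at 51%; this step's class, at -23.1 kcal/mol, is of the middle third; for related steps textbooks know this direction, the more downhill the earlier the saddle point, as the Hammond postulate. Eight of ten or more of the steps of this step's class keep within 7 points of its median; allow for as much on a next step of the class; less far the more downhill that next step is.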